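`Br[C:3]#[N+:8][O-:9].[CH2:5]=[S:4]>>Br[C:3]1=[N:8][O:9][CH2:5][S:4]1`

`Br[C:3]#[N+:8][O-:9].C[CH:5]=[S:4]>>C[C@@H:5]1[O:9][N:8]=[C:3](Br)[S:4]1`

Taken from left to right as drawn, the one reaction is a 1,3-dipolar cycloaddition of a nitrile oxide to a thiocarbonyl group and so is the other.

The two reactions differ in one place: a hydrogen on C5 of the hydrogen member is a methyl group in the methyl member. On the left-hand side of each stand two molecules: the nitrile oxide, a chain of C3, N8 and O9 with bromine on C3, a positive charge on N8 and a negative charge on O9, and a thiocarbonyl compound with a double bond S4-C5. On the right-hand side stands one molecule, a five-membered ring of C3, S4, C5, O9 and N8, free of formal charges. Two bonds form, C3-S4 and O9-C5. C3-N8, triple on the left, is double on the right, and S4-C5 drops to a single bond. The methyl group sits on C5, an atom whose bonds change: on the left-hand side at the thiocarbonyl carbon, on the right-hand side at the ring carbon between S4 and O9.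

Either member's reaction energy is a difference between the separate, relaxed molecules of the two sides: right-hand side less left-hand side; the structures of reactants and products were optimised once, at B3LYP-D3(BJ)/def2-SVP, and their harmonic frequencies come from that level too; which member has the lower, that is the more negative, reaction energy is said only for differences above 1.0 kcal/mol; neither the level nor the medium changes: each number is a reaction energy at B3LYP-D3(BJ)/def2-SVP in the gas phase; each free energy is that of ideal gases at 1 atm and 298.15 K; both reactions join two molecules into one; the entropy lost with the free motion of two molecules enters only the free energy, with a plus sign. The reaction energies in electronic energy are -48.1 kcal/mol (the hydrogen member) and -47.1 kcal/mol (the methyl member): too close to call, the difference being 1.0 kcal/mol. For the reaction energy in free energy the calculation returns -32.4 kcal/mol for the hydrogen member and -30.8 kcal/mol for the methyl member: the hydrogen member is lower in reaction energy by 1.6 kcal/mol. The methyl member's reaction energy less the hydrogen member's equals the energy of an exchange on paper, in which the methyl member's reaction runs forwards and the hydrogen member's backwards. Between electronic energy and free energy the shifts in reaction energy are +15.7 kcal/mol for the hydrogen member, +16.3 kcal/mol for the methyl member: the difference goes from +1.0 kcal/mol to +1.6 kcal/mol, a change of 0.6 kcal/mol. Within the class (83 counted pairs from 59 reactions), this change of the kind of energy shifts a reaction energy by 16.4 kcal/mol and the difference within a pair by 0.8 kcal/mol, median sizes; in eight pairs out of ten the difference changes by at most 1.0 kcal/mol; a lower member can be named in electronic energy in 55 pairs: in free energy the same member is lower in 53, the other in none, and the call is too close in 2; this pair was itself counted. In the case of one more pair from this class, the difference in electronic energy is kept as the estimate in free energy, with 1.0 kcal/mol either way covering eight cases out of ten; of the 55 ranked pairs the ranking survives in 53; single reaction energies are shifted at least twice as much, 16.4 kcal/mol against 0.8 kcal/mol in the median; agreement between the two settings is counted; the accuracy of the harmonic treatment is a separate matter. In this pair the difference changes by 0.6 kcal/mol, within the rule's 1.0 kcal/mol; and a ranking is possible in free energy (the hydrogen member lower) but not in electronic energy.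

How often such an estimate holds was counted on some computed cases of the class; for further cases it may hold less often.

On the same geometries the more reliable ωB97M-V/def2-TZVP gives electronic reaction energies of -56.3 kcal/mol for the hydrogen member and -55.2 kcal/mol for the methyl member.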